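Which bonds have to be made and broken, by atom label, in the reaction `C[C:9]([O:7][C@@H:8](CO)[CH:3]=[CH2:2])=[CH2:5]>>C[C:9](=[O:7])[CH2:5][CH2:2]/[CH:3]=[CH:8]\CO`? The step drawn here, read from left to right, is a Claisen-type [3,3]-sigmatropic rearrangement of an allyl vinyl or allyl aryl ether, sulfide or amine.

C5-C2 forms and O7-C8 breaks. C9-O7 rises to a double bond, and so does C8-C3. C5-C9 drops to a single bond, and so does C3-C2.

What is the molecule on the left? It is an ether, with O7 joined to C9 and C8. C9 carries a methyl group and a double bond to C5, a methylene end. C8 is a stereocentre that carries a hydrogen, a hydroxymethyl group and a vinyl group made up of C3 and the methylene end C2.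

What is the molecule on the right? It is a ketone with a hydroxyl group at the far end of its chain. O7 is the carbonyl oxygen on C9, which carries the methyl group. C5 and C2 are now two linked methylene groups, and C2 is joined to C3. C3 and C8 share a cis double bond, and C8 carries one hydrogen and the hydroxymethyl group, with no stereocentre left.

A reaction energy is the difference between the reactant and the product, each at its lowest located minimum; all energies are electronic energies in the gas phase; the geometries come from B3LYP-D3(BJ)/def2-SVP and stay the same at both levels. This step's reaction energy is -17.3 kcal/mol at M06-2X/def2-TZVP and -19.5 kcal/mol at ωB97M-V/def2-TZVP, a shift of -2.2 kcal/mol. Over 2,197 counted steps of this class, shifts run from -3.4 kcal/mol to -1.4 kcal/mol in eight cases of ten, with a median of -2.6 kcal/mol; among those counted, this step lies inside that span. For a further step of this class, the estimate of the reaction energy at ωB97M-V/def2-TZVP is the value at M06-2X/def2-TZVP less 2.6 kcal/mol; the margin is 1.2 kcal/mol (how far the span above reaches from its median); what the margin covers is the shift's spread among the counted steps, not the error of either level. Worked on this step, -17.3 kcal/mol less 2.6 kcal/mol makes -19.9 kcal/mol; the value computed at ωB97M-V/def2-TZVP is -19.5 kcal/mol; 0.4 kcal/mol apart, inside the margin.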